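The question is how high the barrier of this step stands, and what that number depends on. In `CC/[CH:7]=[N+:2](\C)[CH2-:4].CO/[CH:6]=[CH:8]/C>>CC[C@H:7]1[N:2](C)[CH2:4][C@@H:8](C)[C@@H:6]1OC`, an ethyl group sits on C7 and a methyl group on N2, which carries the formal positive charge. C4 is a methylene end with the formal negative charge, while the alkene has a methoxy group on C6 and a methyl group on C8. C7-C6 and C4-C8 form, C7-N2 and C6-C8 each drop to a single bond, and the product is a five-membered ring containing N2.

As drawn, from left to right, this step is a 1,3-dipolar cycloaddition of an azomethine ylide to an alkene.

The forecaster reasoned that the ylide was a nucleophilic dipole and that the alkene was electron-rich as well. It reasoned that the ylide's filled orbital would meet only a weak partner in the alkene's empty orbital. The forecaster expected a barrier above that of an electron-poor alkene. The forecaster argued that turning two pi bonds into two sigma bonds should release energy and that neutralising the ylide's charge separation should add to it. It expected the lost conjugation of the alkene to trim that gain.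

Here the level is ωB97M-V/def2-TZVP//B3LYP-D3(BJ)/def2-SVP in the gas phase, energies are told in electronic energy and a barrier is measured from the separated molecules, save where something else is named. This step's numbers are for its endo transition state, which lies above the exo one. Endo and exo go by the alkene's methyl group here, and not by its ether group. The calculation finds a 2.4 kcal/mol barrier above the separated molecules, in electronic energy at ωB97M-V/def2-TZVP//B3LYP-D3(BJ)/def2-SVP in the gas phase. The blind forecast of 17.0 kcal/mol for the barrier in electronic energy above the separated molecules at ωB97M-V/def2-TZVP//B3LYP-D3(BJ)/def2-SVP in the gas phase proved 14.6 kcal/mol too high.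

The next kind of energy brings in the zero-point term, giving a 3.9 kcal/mol barrier above the separated molecules, in electronic energy with zero-point energy at ωB97M-V/def2-TZVP//B3LYP-D3(BJ)/def2-SVP in the gas phase. Thermal terms then yield a 3.3 kcal/mol barrier above the separated molecules, in enthalpy at ωB97M-V/def2-TZVP//B3LYP-D3(BJ)/def2-SVP in the gas phase.

The free energy of activation is the difference in Gibbs free energy between the transition state and the state from which the count starts. The harmonic treatment gives a 17.1 kcal/mol barrier above the separated molecules, in free energy (harmonic, 1 atm) at ωB97M-V/def2-TZVP//B3LYP-D3(BJ)/def2-SVP in the gas phase. A separate treatment of the low modes gives a 17.4 kcal/mol barrier above the separated molecules, in free energy (low modes after Grimme, 1 atm) at ωB97M-V/def2-TZVP//B3LYP-D3(BJ)/def2-SVP in the gas phase. A change of standard state leads to a 15.2 kcal/mol barrier above the separated molecules, in free energy (harmonic, 1 M) at ωB97M-V/def2-TZVP//B3LYP-D3(BJ)/def2-SVP in the gas phase. Both changes at once lead to a 15.5 kcal/mol barrier above the separated molecules, in free energy (low modes after Grimme, 1 M) at ωB97M-V/def2-TZVP//B3LYP-D3(BJ)/def2-SVP in the gas phase.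

The second starting point is the complex that the two molecules form. From there the calculation arrives at a 9.5 kcal/mol barrier above the complex of the two partners, in electronic energy at ωB97M-V/def2-TZVP//B3LYP-D3(BJ)/def2-SVP in the gas phase. The same zero carries an 11.4 kcal/mol barrier above the complex of the two partners, in free energy (low modes after Grimme, 1 M) at ωB97M-V/def2-TZVP//B3LYP-D3(BJ)/def2-SVP in the gas phase. Counted from the complex of the two partners the barrier in electronic energy at B3LYP-D3(BJ)/def2-SVP in the gas phase is 8.3 kcal/mol higher than counted from the separated molecules. One caution: in a basis of this size each partner borrows the other's basis functions once the two are close, which lowers the complex and the transition state by a few kcal/mol against the separated molecules (basis-set superposition).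

What remains is where the step leads. The step has a -61.0 kcal/mol reaction energy between the minima at the two ends of the path, in electronic energy at ωB97M-V/def2-TZVP//B3LYP-D3(BJ)/def2-SVP in the gas phase. The calculation adds a -53.2 kcal/mol reaction energy between the minima at the two ends of the path, in electronic energy at B3LYP-D3(BJ)/def2-SVP in the gas phase. It also gives a -76.4 kcal/mol reaction energy between the separate, relaxed molecules of the two sides, in electronic energy at ωB97M-V/def2-TZVP//B3LYP-D3(BJ)/def2-SVP in the gas phase. The blind forecast of -40.0 kcal/mol for the reaction energy in electronic energy between the separate, relaxed molecules of the two sides at ωB97M-V/def2-TZVP//B3LYP-D3(BJ)/def2-SVP in the gas phase proved 36.4 kcal/mol too high.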